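Two bonds to hydrogen are at stake in `C[C:8]#[N+:2][N-:9][C:10](c1cccc(F)c1)=[C:6](C)[CH3:7]>>C/[CH:8]=[N:2]/[N:9]=[C:10](/c1cccc(F)c1)[C:6](C)=[CH2:7]`: H7-C8 has to be made and H7-C7 has to be broken.

The step drawn here, read from left to right, is a [1,6] shift of hydrogen from a methyl group, cis to the dipole on the far carbon of the vinyl group, to the nitrile carbon of an N-vinyl nitrile imine, giving an azine. This shift is one of two rival steps of this nitrile imine, and this calculation does not show it to beat the other, ring closure to a 4H-pyrazole.

What is the molecule on the left? In this nitrile imine, C8 carries a methyl group and is triply bonded to N2, which bears the formal positive charge. N9 bears the formal negative charge and is bonded to N2 and C10. C10 carries a phenyl ring with fluorine meta to the point of attachment, and it is doubly bonded to C6. C6 carries two methyl groups, and C7 is the carbon of one of them.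

What is the molecule on the right? This azine is a neutral chain with formal charge on neither nitrogen. C8 carries its methyl group and the former H7. C10 is bonded to N9, to the fluorinated ring and to C6. C6 carries the remaining methyl group, and C7 is now a terminal methylene with two hydrogens.

Which other bonds differ between the two drawings? H7 passes from C7 to C8. N2-C8 drops from a triple to a double bond. C10-N9 rises to a double bond. C6-C10 drops to a single bond. C7-C6 rises to a double bond.

The two levels differ in how the energy is computed, not in the structures: the geometries are those of B3LYP-D3(BJ)/def2-SVP; electronic energies in the gas phase are used throughout; reaction energies are differences between the reactant and the product, each at its lowest located minimum. The reaction energy of this step is -23.8 kcal/mol at M06-2X/def2-TZVP, -27.3 kcal/mol at ωB97M-V/def2-TZVP: the reaction energy shifts by -3.5 kcal/mol. Among the 99 steps counted for this class, the same change of level shifts the reaction energy by -3.7 kcal/mol in the median, by -5.1 kcal/mol to -2.9 kcal/mol in eight of ten; among those counted, this step lies inside that span. For a further step in this class, take 3.7 kcal/mol off its reaction energy at M06-2X/def2-TZVP to estimate the one at ωB97M-V/def2-TZVP, with a margin of 1.4 kcal/mol, as far as that span reaches from the median; it is the shift's spread that the margin measures: how near either level comes to the true value is another matter. Applied to this step, the rule turns -23.8 kcal/mol into -27.5 kcal/mol (less 3.7 kcal/mol); the value computed at ωB97M-V/def2-TZVP is -27.3 kcal/mol; the difference, 0.2 kcal/mol, is inside the margin; taken over unchanged, the value at M06-2X/def2-TZVP would lie 3.5 kcal/mol from the one at ωB97M-V/def2-TZVP.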